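On seeing `[CH2:6]=[CH:4][CH2:3][O:8]/[C:1](c1c[nH]c2ccc(CC)cc2c1=O)=[CH:9]/C1CCCCC1>>CCc1ccc2[nH]cc(c(=O)c2c1)[C:1]([C@@H:9]([CH2:6][CH:4]=[CH2:3])C1CCCCC1)=[O:8]`, the forecaster pictured a dissociative transition state made up of an allyl fragment paired with an enolate-like fragment. The drawing shows a Claisen rearrangement of an allyl enol ether. In the reactant, O8 links C1 to the allyl carbon C3, C4 and C6 carry the allyl double bond, and C1 is double-bonded to C9, which bears the cyclohexyl group. C1 also bears a fused ring system. That fused system consists of two six-membered rings, with a ring nitrogen, a ring carbonyl group and an ethyl group. Between reactant and product, C6-C9 forms and C3-O8 breaks. C1-C9 falls to a single bond, and O8-C1 rises to a double bond. C6-C4 turns into a single bond, and C4-C3 turns into a double bond.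

The forecaster reasoned that the conjugating ring on C1 would stabilise the enolate-like character and favour the forming carbonyl. It expected this to weaken C3-O8 and to lower the barrier. It also thought that the ring might twist out of the vinyl plane and limit this benefit. The forecaster expected the cyclohexyl group to take back some of the gain, since C9 would become a tertiary centre. It judged the net effect to be a barrier lowered from that of the unsubstituted parent. The forecaster expected C3-O8 to be stretched beyond its normal length, slightly longer than in the parent because of the stabilising substituent on C1. It reasoned that C6-C9 would remain long, since the substituted terminus would delay bond formation in a dissociative transition state.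

The neural network potential OrbMol v2 produced both energies and geometries. Barriers count from the minimum on the reactant side, in gas-phase electronic energy, unless said otherwise. The first question is the height of the barrier. The calculation arrives at a barrier of 27.1 kcal/mol; the blind guess of 26.0 kcal/mol for the barrier came out 1.1 kcal/mol too low. The energy balance of the step comes out as a -23.0 kcal/mol reaction energy between the minima at either end. The barrier is that of one starting conformer.

Next come the bonds at the saddle point. Wiberg bond orders are those of GFN2-xTB. The two bonds that form and break appear there with a C6-C9 bond order of 0.34 at the saddle and a C3-O8 bond order of 0.43. Around C1, the saddle point has a C1-C9 bond order of 1.44 and an O8-C1 bond order of 1.38. Around C4, the computed structure shows a C4-C3 bond order of 1.39 and a C6-C4 bond order of 1.53.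

The lengths remain. The new bond in the product has C6-C9 at 1.54 Å at the path's end, and the computed saddle point has C6-C9 at 2.22 Å in the transition state. The forecast of 2.35 Å for C6-C9 was 0.13 Å too long. The reactant has C3-O8 of length 1.44 Å at the path's start, and the saddle point has a C3-O8 length of 1.90 Å at the transition state. As to the breaking bond, the guess of 2.05 Å for C3-O8 lay 0.15 Å too long. The potential imitates ωB97M-V in def2-TZVPD. A shift fitted to DFT on steps of this kind lowered the energy of the saddle point by three tenths of a kcal/mol.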